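Question: for the rearrangement `C/[CH:4]=[CH:8]/[CH2:9][O:7][c:6]1cc[c:1](C#N)[cH:2][cH:5]1>>C[C@@H:4]([CH:8]=[CH2:9])[C@H:5]1[C:6](=[O:7])C=C[C:1](C#N)=[CH:2]1`, passing through a boat-shaped transition state, how high is the barrier, how long are the two changing bonds at the saddle point, and where along the path does the saddle point lie?

On seeing the structures, the forecaster thought of a sigmatropic shift that carries the crotyl group from the ether oxygen to the ring carbon next to it. The reactant `C/[CH:4]=[CH:8]/[CH2:9][O:7][c:6]1cc[c:1](C#N)[cH:2][cH:5]1` is a crotyl aryl ether with a cyano group on C1, opposite the oxygen-bearing C6. In the product `[CH2:9]=[CH:8][C@H:4](C)[C@@H:5]1[CH:2]=[C:1](C#N)C=C[C:6]1=[O:7]` the six-membered carbon ring has become a cyclohexadienone. As drawn, C5-C4 forms and O7-C9 breaks. C6-O7 rises to a double bond, as does C9-C8, and C8-C4 drops to a single bond. Six of the labelled atoms, C4, C8, C9, O7, C6 and C5, close the ring of the transition state, and the C2-C1 bond lies outside it.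

The forecaster reasoned that the ring gives up its cyclic conjugation in this step, so that the barrier should exceed that of an aliphatic allyl vinyl ether. It reasoned that the boat arrangement would cost something over the chair. The methyl group on C4 was expected to add to the cost and to lengthen the forming bond somewhat. The forecaster thought that the cyano group would make C5 a poorer nucleophile, and it expected this to raise the barrier a little. For the geometry, the forecaster pictured a fairly synchronous pericyclic array. It expected the breaking carbon-oxygen bond to be stretched, and it expected the forming carbon-carbon bond to be the longer of the two. The forecaster assumed that the bond orders would be evenly divided between the two ends of the path, and it guessed a central transition state.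

Now the geometry of the optimised saddle point. The new carbon-carbon contact is found with C5-C4 at 2.28 Å at the transition state, on its way to C5-C4 at 1.58 Å at the product end of the path. The blind forecast of 2.25 Å for C5-C4 at the transition state came out 0.03 Å too short, which counts as a hit. The ether bond starts with O7-C9 at 1.43 Å at the reactant end of the path, and the saddle point has O7-C9 at 2.39 Å at the transition state. On this second distance, the forecast of 1.97 Å for O7-C9 came out 0.42 Å too short. The guess that the forming bond would be longer than the breaking bond does not hold.

The next question is how far each bond has come electronically. For what follows, charges are IAO charges and bond orders are Wiberg bond orders in the IAO basis, at B3LYP-D3(BJ)/def2-SVP. The calculation assigns a bond order of 0.34 for C5-C4 at the transition state and a bond order of 0.15 for O7-C9. Around the rest of the ring it finds a bond order of 1.56 for C6-O7, a bond order of 1.64 for C9-C8 and a bond order of 1.32 for C8-C4. Inside the carbon ring the saddle point shows a bond order of 1.13 for C5-C6, with a bond order of 1.31 for C5-C2 and a bond order of 1.47 for C2-C1. Expressed as progress, C5-C4 stands at 37% of its change in bond order, whereas O7-C9 stands at 84% of its change in bond order. The step is thus less synchronous than the forecaster pictured. At the transition state, O7-C9 is further along than C5-C4, and the path runs in one stage. The oxygen carries a charge of -0.32 e on O7 at the reactant end of the path and a charge of -0.46 e on O7 at the transition state. The carbon it leaves, C9, carries a charge of -0.04 e on C9 at the reactant end of the path and a charge of -0.17 e on C9 at the transition state. For the pair of bonds, on average the two forming and breaking bonds stand at 61% of their change in bond order. As to the place of the saddle point on the path, the blind forecast that the transition state would be central does not hold: the transition state is late.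

What remains is the energy. Here the level is ωB97X-D/def2-TZVP//B3LYP-D3(BJ)/def2-SVP in the gas phase and the energies are given in electronic energy, unless something else is named; a barrier is counted from the minimum at the reactant end of the path. The dienone end of the path corresponds to a 15.1 kcal/mol reaction energy in electronic energy between the minima at the two ends of the path at ωB97X-D/def2-TZVP//B3LYP-D3(BJ)/def2-SVP in the gas phase. The climb to the boat saddle point comes out as a 42.9 kcal/mol barrier in electronic energy above the minimum at the reactant end of the path at ωB97X-D/def2-TZVP//B3LYP-D3(BJ)/def2-SVP in the gas phase. The blind forecast of 39.0 kcal/mol for the barrier in electronic energy above the minimum at the reactant end of the path at ωB97X-D/def2-TZVP//B3LYP-D3(BJ)/def2-SVP in the gas phase came out 3.9 kcal/mol too low.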